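Three bonds have to change in `CCO[C:6]#[CH:4].C[S:9][OH:5]>>CCO[C:6](=[CH2:4])[S@@:9](C)=[O:5]`: C4-H5 and C6-S9 form, and O5-H5 breaks. The step drawn here, read from left to right, is a syn addition of a sulfenic acid to an alkyne over five centres, giving the vinyl sulfoxide. The alkyne `[CH:4]#[C:6]OCC` has a triple bond between C4 and C6; C4 is the terminal carbon, and C6 carries the ethoxy group through its oxygen. The sulfenic acid `C[S:9][OH:5]` is a chain of three heavy atoms, a methyl carbon, S9 and O5, with H5 on O5. S9 is thus the atom that has to reach C6, and H5 is the atom that has to pass from O5 to C4. Counting C4, C6, S9, O5 and H5 gives the five centres of the step. The product `[CH2:4]=[C:6](OCC)[S@@:9](C)=[O:5]` shows the outcome as drawn: C6 now holds the ethoxy oxygen, S9 and a double bond to C4, C4 holds the former H5, and O5 stays on S9 as a doubly bonded oxygen. The drawings leave the height of the path and the timing of the three bonds open.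

For what comes next, unless the sentence names something else, read every energy as electronic energy at B3LYP-D3(BJ)/def2-SVP in the gas phase and every barrier as measured from the complex of the two partners. Throughout, charges are IAO charges and bond orders are Wiberg bond orders in the IAO basis. The atoms to watch along the path are H5, on its way from O5 to C4, and S9, on its way to C6. In the calculation, once 26% of the stretch of the path in which the bonds change lies behind, the electronic energy at B3LYP-D3(BJ)/def2-SVP in the gas phase has come to 10.7 kcal/mol above the complex of the two partners; C4-H5 measures 1.82 Å (bond order 0.10), C6-S9 measures 2.52 Å (0.17), O5-H5 measures 1.00 Å (0.76). Where does the transition state lie? The transition state comes at 52% of the stretch of the path in which the bonds change. How high is the climb to it? That climb comes out as a 13.4 kcal/mol barrier above the complex of the two partners, in electronic energy at B3LYP-D3(BJ)/def2-SVP in the gas phase. Beside it stands a 14.5 kcal/mol barrier above the complex of the two partners, in electronic energy at ωB97M-V/def2-TZVP//B3LYP-D3(BJ)/def2-SVP in the gas phase. How far have the three bonds moved at that saddle point? At the transition state the three forming and breaking bonds stand, on average, at 32% of their change in bond order; under 40% counts as early and over 60% as late, so it is early; the per cent of the stretch measures something else, the place on the way. How do C6-S9, C4-H5 and O5-H5 stand against one another there? At the transition state, C6-S9 is further along than C4-H5, and at the transition state, O5-H5 and C4-H5 are about equally far along. C4-H5 and O5-H5 share the atom H5. Do they change together, or one after the other? Along the path O5-H5 and C4-H5 change together. Along the path the bonds change in one stage.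

The bonds to look at next are C4-H5, C6-S9 and O5-H5. Then, once 76% of the stretch of the path in which the bonds change lies behind, the electronic energy at B3LYP-D3(BJ)/def2-SVP in the gas phase has come to 2.9 kcal/mol below the complex of the two partners; C4-H5 measures 1.12 Å (bond order 0.79), C6-S9 measures 2.15 Å (0.65), O5-H5 measures 1.63 Å (0.13). At 76% of that stretch the path is not yet at its end: the energy there lies 21.3 kcal/mol above the minimum at the product end of the path. The step has a reaction energy that comes to -24.2 kcal/mol between the minima at the two ends of the path, in electronic energy at B3LYP-D3(BJ)/def2-SVP in the gas phase. Oxidised sulfur needs a larger basis than def2-SVP. With the geometries unchanged, a better level, ωB97M-V/def2-TZVP, gives this step a reaction energy of -33.2 kcal/mol.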